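The forecaster could see the structures and which bonds change, and it could see no number of the calculation. The reaction as drawn is `C1C(C)(C)CC(C2[C@H](C(=C(N(c3cccnc3)C=21)N)C(=O)OCC)c1c(C)nn([c:1]1[Cl:6])-c1ccccc1)=O.c1cc[n-:5]c1>>c1(nn([c:1](-[n:5]2cccc2)c1[C@@H]1C2=C(CC(CC2=O)(C)C)N(c2cnccc2)C(N)=C1C(OCC)=O)-c1ccccc1)C.[Cl-:6]`. The drawing shows an attack of an anion at an aromatic carbon that carries a halogen. In the substrate, C1 bears Cl6 and is bonded to the nitrogen that carries the phenyl group. The pyrrolide offers N5, its anionic nitrogen. C1-N5 forms and C1-Cl6 breaks.

What has to be known, then? Three things: how high the barrier is, and how long each of the two changing bonds is at the saddle point. What can the structures alone say on these?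

The forecaster judged the pyrazole ring poorly suited to this attack, because it thought the ring electron-rich and saw no nitro, cyano or carbonyl group directly on it. It reasoned that the pyrrolide would be a weak nucleophile because its charge was spread through its ring. It expected the phenyl group and the dihydropyridine substituent to have to twist for the approach of N5. From these points the forecaster inferred a figure for the barrier. The forecaster pictured a single step in which N5 would arrive as Cl6 left. It reasoned that chloride would be departing when N5 was bound, because the ring could not hold much charge. It expected C1-Cl6 to be markedly stretched at the saddle point and C1-N5 to be fairly short there.

Each of these claims needs a number. A neural network potential named OrbMol v2 produced both energies and geometries. The zero is the complex of the two partners, with gas-phase electronic energy.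

How high does the barrier lie, then? The calculation gives a barrier of 23.4 kcal/mol. The blind guess of 26.0 kcal/mol for the barrier was 2.6 kcal/mol too high. The step as a whole comes with a -38.8 kcal/mol reaction energy between the minima at either end, the products lying together as one complex. The start is one located arrangement of the partners, in one conformer, which need not be the lowest.

The next questions concern the saddle point itself. GFN2-xTB yielded the Wiberg bond orders and the charges. Has charge moved between the two partners? The pyrrolide has given up electron density at the transition state, and the substrate has taken up electron density at the transition state. What bonding do the two changing bonds show there? The computed structure has C1-N5 with a bond order of 0.41 in the transition state and C1-Cl6 with a bond order of 0.85.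

The lengths remain to be checked, one bond at a time. Take the bond that breaks. The calculation gives a C1-Cl6 separation of 1.71 Å at the path's reactant end and C1-Cl6 at 1.81 Å in the transition structure. The guess of 2.12 Å for C1-Cl6 came out 0.31 Å too long. Now the bond that forms: the optimised structures have C1-N5 of length 1.40 Å at the product end of the path and C1-N5 at 1.93 Å in the transition state. The forecast of 1.80 Å for C1-N5 came out 0.13 Å too short. The potential imitates ωB97M-V/def2-TZVPD. To agree with DFT on similar steps, the energy of the saddle point was lowered by three tenths of a kcal/mol.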